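At the reactant end of the path stand two molecules, the pyrone `O=c1cccco1` and the alkene `C=C(CO)C(=O)OC`, and the step as drawn is `O=c1o[cH:1][cH:4][cH:5][cH:2]1.COC(=O)[C:3](CO)=[CH2:6]>>COC(=O)[C@@:3]1(CO)[C@H:1]2OC(=O)[C@H:2]([CH:5]=[CH:4]2)[CH2:6]1`. The step drawn here, read from left to right, is a Diels-Alder reaction of a 2-pyrone with an alkene. In the pyrone ring, labelled `O=c1o[cH:1][cH:4][cH:5][cH:2]1`, C1 is bonded to the ring oxygen and C2 to the ring carbonyl carbon, and C4 and C5 stand between them. The alkene, labelled `COC(=O)[C:3](CO)=[CH2:6]`, carries the ester group and the hydroxymethyl group on C3, and C6 is its methylene end. Reading the two sides of the drawing against each other, two bonds form, C2-C6 and C1-C3. C6-C3 drops to a single bond. C2-C5 and C4-C1 drop to single bonds as well, and C5-C4 rises to a double bond. In the drawn product, C1 and C2 are linked by three bridges: the ring oxygen with the ring carbonyl carbon, the pair C4 and C5, and the pair C3 and C6. C3 keeps the ester group and the hydroxymethyl group and becomes a stereocentre, as do C1 and C2.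

Following the path calls for a measure of the bonds and a reference for the energies. By bond order is meant the Wiberg bond order in the IAO basis. The level is B3LYP-D3(BJ)/def2-SVP in the gas phase and the energies are given in electronic energy, unless something else is named; a barrier is counted from the complex of the two partners. The atoms to look at are C2 with C6 and C1 with C3, and at 26% of the stretch of the path in which the bonds change the electronic energy at B3LYP-D3(BJ)/def2-SVP in the gas phase is 16.6 kcal/mol above the complex of the two partners, with C2-C6 at 2.38 Å (bond order 0.17), C1-C3 at 2.54 Å (0.11).

How high is the transition state? The calculation gives a barrier of 22.0 kcal/mol in electronic energy above the complex of the two partners at B3LYP-D3(BJ)/def2-SVP in the gas phase. Beside it stands a barrier of 23.2 kcal/mol in electronic energy above the complex of the two partners at ωB97M-V/def2-TZVP//B3LYP-D3(BJ)/def2-SVP in the gas phase. Where does the transition state lie on the way? The transition state lies at 49% of the stretch of the path in which the bonds change. How far have the bond changes come there? Judged by how far the bond changes have come at the transition state, 40% on average (under 40% early, over 60% late), the transition state is central; the per cent of the stretch says where it lies on the way, which is another measure. Along the path the bonds change in one stage. The transition state has the s-trans shape: the non-reacting carbonyl group on C3 has its oxygen on the side of its bond to C3 away from the double bond C6-C3.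

The bonds to look at now are C2-C6 and C1-C3, and at 96% of the stretch of the path in which the bonds change the electronic energy at B3LYP-D3(BJ)/def2-SVP in the gas phase is 5.8 kcal/mol below the complex of the two partners, with C2-C6 at 1.62 Å (bond order 0.93), C1-C3 at 1.76 Å (0.82). The point at 96% of that stretch is not the path's end: its energy stands 8.4 kcal/mol above the minimum at the product end of the path. The computed step carries a reaction energy of -14.2 kcal/mol in electronic energy between the minima at the two ends of the path at B3LYP-D3(BJ)/def2-SVP in the gas phase. On the same geometries the more reliable ωB97M-V/def2-TZVP gives this step a reaction energy of -23.0 kcal/mol.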